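Start with the drawings. The two dienes, `[CH2:9]=[CH:4][C:6](=[CH2:7])Cl` and `[CH2:9]=[CH:4][C:6](=[CH2:7])F`, differ in one atom: the halogen on C6, chlorine in the chloro member and fluorine in the fluoro member. Both meet the same quinone, `O=C1[CH:8]=[CH:5]C(=O)C(Cl)=C1`, at the ring double bond C8-C5, whose two carbons carry hydrogen and no halogen. The chlorine on the quinone stands on the other ring double bond and is the same in both members. Two new bonds form, C9-C8 and C7-C5, so a six-membered ring closes. In that ring C4-C6 rises to a double bond, while C9-C4, C6-C7 and C8-C5 each drop to a single bond. C6 itself gains no new bond, and it is bonded directly to C7. The change therefore sits next to a bond-forming carbon.

The forecaster reasoned that the halogen would act through the diene's highest occupied orbital. That orbital should meet the empty orbital of the quinone. The forecaster argued that fluorine would pull the orbital down by induction. Chlorine should withdraw less and, the forecaster mistakenly supposed, mix its lone pairs better with the diene, which would keep the orbital higher; in fact fluorine overlaps better with carbon and is the stronger π donor. The forecaster expected the chloro member to have the lower barrier. It also expected the gap to stay small, because the halogen would stand on a carbon that forms no new bond.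

Energies are given in electronic energy at ωB97M-V/def2-TZVP//B3LYP-D3(BJ)/def2-SVP in the gas phase, unless something else is named, and a barrier is counted from the separated molecules. On the ordering, the blind forecast that the chloro member would have the lower barrier holds: the barrier in electronic energy above the separated molecules at ωB97M-V/def2-TZVP//B3LYP-D3(BJ)/def2-SVP in the gas phase for the chloro member, 13.3 kcal/mol, is lower than that for the fluoro member, 14.6 kcal/mol. The blind forecast of 1.0 kcal/mol for the gap by which the chloro member would lie below the other, both barriers taken in electronic energy above the separated molecules at ωB97M-V/def2-TZVP//B3LYP-D3(BJ)/def2-SVP in the gas phase, came out 0.3 kcal/mol too small, which counts as a hit. Read as one difference between the two members, the barrier in electronic energy above the separated molecules at ωB97M-V/def2-TZVP//B3LYP-D3(BJ)/def2-SVP in the gas phase of the chloro member lies 1.3 kcal/mol below that of the fluoro member.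

Now to the transition states, each endo, with the reacting atoms in a ring of six. C6 is bonded to C7. The bond to ask about is C7-C5, then C9-C8 at the other diene end. C9-C8 at the transition state of the chloro member, 2.25 Å, and C7-C5, 2.25 Å, are about the same. C9-C8 at the transition state of the fluoro member, 2.22 Å, and C7-C5, 2.25 Å, are about the same.

How far has each bond come? The bond orders are of Wiberg's kind, in the IAO basis, at B3LYP-D3(BJ)/def2-SVP. C7-C5 and C9-C8 are about equally far along at the transition state of the chloro member, and at the transition state of the fluoro member, C7-C5 and C9-C8 are about equally far along. Set side by side, the two members are about the same in the C9-C8 distance, the C7-C5 distance, the share of its change in bond order that C9-C8 has made and the share of its change in bond order that C7-C5 has made, all at the transition state. Along the path, the transition state is early in both members. At the product end, the reaction energy in electronic energy between the separate, relaxed molecules of the two sides at ωB97M-V/def2-TZVP//B3LYP-D3(BJ)/def2-SVP in the gas phase for the fluoro member, -44.9 kcal/mol, and that for the chloro member, -45.8 kcal/mol, are about the same. For a second look at the same two barriers, the barrier in electronic energy above the separated molecules at B3LYP-D3(BJ)/def2-SVP in the gas phase for the fluoro member, 7.9 kcal/mol, is higher than that for the chloro member, 6.2 kcal/mol.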